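Let me start with what is drawn. The hydrogen member pairs the diene `C=CC=C` with the aldehyde `O=CCc1ccc(F)cc1`. The bromo member keeps that aldehyde and takes the diene `C=C/C=C/Br`. With labels, the hydrogen member reads `[CH2:5]=[CH:2][CH:6]=[CH2:1].Fc1ccc(C[CH:9]=[O:7])cc1>>Fc1ccc(C[C@H:9]2[CH2:5][CH:2]=[CH:6][CH2:1][O:7]2)cc1`. C5 and C1 are the two ends of the diene. C9 is the carbonyl carbon and O7 its oxygen. C9 carries a methylene group, and that methylene carries the fluorinated benzene ring. Two bonds form: C5-C9 and C1-O7. C5, C2, C6, C1, O7 and C9 then make a six-membered ring. C2-C6 rises to a double bond. C5-C2 and C6-C1 drop to a single bond. C9-O7 drops to a single bond as well.

Now the change. One group differs: the group on C5, hydrogen in one member and bromo in the other. It sits directly on an atom that gains a bond. C1 and O7 lie at the other end of the ring being made.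

I have questions now. What does a bromo group on C5 do to the barrier? Does C5-C9 come further at the transition state? Does C1-O7 respond at all? What charge sits on C5? Where does each member end?

I take the barrier to begin with. Energies are given in electronic energy at ωB97M-V/def2-TZVP//B3LYP-D3(BJ)/def2-SVP in the gas phase and a barrier is counted from the separated molecules, unless something else is named. For this pair, going from the hydrogen member to the bromo member lowers the barrier in electronic energy above the separated molecules at ωB97M-V/def2-TZVP//B3LYP-D3(BJ)/def2-SVP in the gas phase by 1.3 kcal/mol, from 25.0 kcal/mol to 23.7 kcal/mol.

Now I look at each transition state. By bond order is meant the Wiberg bond order in the IAO basis, by charge the IAO charge, at B3LYP-D3(BJ)/def2-SVP. I start with C5-C9, the new bond on the carbon that holds the group. Then I take C1-O7, the new bond at the other end of the diene. The two members are about the same in the share of its change in bond order that C5-C9 has made, the share of its change in bond order that C1-O7 has made, the charge on C1, the charge on C9 and the charge on O7, all at the transition state. As for where each saddle point stands on its path, the transition state is central in both members.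

C5 itself is next. What charge does it carry in each member? The charge on C5 at the transition state of the bromo member, -0.22 e, is more positive than that at the transition state of the hydrogen member, -0.30 e.

And where does each step end? The reaction energy in electronic energy between the separate, relaxed molecules of the two sides at ωB97M-V/def2-TZVP//B3LYP-D3(BJ)/def2-SVP in the gas phase for the hydrogen member, -28.2 kcal/mol, is higher than that for the bromo member, -31.2 kcal/mol.

One more look at the barrier, this time with the method that gave the geometries. The barrier in electronic energy above the separated molecules at B3LYP-D3(BJ)/def2-SVP in the gas phase for the bromo member, 17.1 kcal/mol, is lower than that for the hydrogen member, 18.7 kcal/mol.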